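`CCOC(=O)/[CH:3]=[CH:7]/[CH:6]=[CH:1]/COC[CH:4]=[CH2:2]`

The ester group sits on C3, at one end of the chain C3, C7, C6, C1 with its two double bonds. C1, at the other end, carries a methylene group, and through the ether oxygen and a second methylene group it is tied to C4, whose double bond to C2 closes off the molecule. The step as drawn is `CCOC(=O)/[CH:3]=[CH:7]/[CH:6]=[CH:1]/COC[CH:4]=[CH2:2]>>CCOC(=O)[C@@H:3]1[CH2:2][C@@H:4]2COC[C@@H:1]2[CH:6]=[CH:7]1`. The step drawn here, read from left to right, is an intramolecular Diels-Alder reaction. Two bonds form, C1-C4 and C3-C2; C6-C7 rises to a double bond, and C1-C6, C7-C3 and C4-C2 each drop to a single bond. The product holds a six-membered carbon ring fused to a five-membered ring that contains the ether oxygen. The ring fusion at the saddle point is cis.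

The forecaster reasoned that the ester group would lower the frontier orbital energy of the diene, but that the unactivated alkene would offer a weak electronic match. It judged that the short ether tether would cost energy in the forming five-membered ring. It reasoned that the reacting diene conformer would lie above the most stable extended one and would add to the barrier. The forecaster argued that two sigma bonds replacing two pi bonds would make the step exothermic, and that the fused bicycle and the lost conjugation with the ester would give part of that energy back.

Barriers are counted from the reactant at its lowest located minimum; unless something else is named they are given in electronic energy, in the gas phase, at ωB97M-V/def2-TZVP//B3LYP-D3(BJ)/def2-SVP. The calculation finds a barrier of 24.8 kcal/mol in electronic energy above the reactant at its lowest located minimum at ωB97M-V/def2-TZVP//B3LYP-D3(BJ)/def2-SVP in the gas phase. The blind forecast of 26.0 kcal/mol for the barrier in electronic energy above the reactant at its lowest located minimum at ωB97M-V/def2-TZVP//B3LYP-D3(BJ)/def2-SVP in the gas phase lies 1.2 kcal/mol over the calculated value and counts as a hit.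

Turning to the level of theory, the barrier in electronic energy above the reactant at its lowest located minimum in the gas phase, always with the saddle point and the minima on both sides as optimised at B3LYP-D3(BJ)/def2-SVP, comes to 20.2 kcal/mol at B3LYP-D3(BJ)/def2-SVP, 25.0 kcal/mol at ωB97X-D/6-311+G(d,p), 23.9 kcal/mol at ωB97X-D/def2-SVP and 24.8 kcal/mol at ωB97M-V/def2-TZVP. Going from B3LYP-D3(BJ)/def2-SVP to ωB97X-D/def2-SVP//B3LYP-D3(BJ)/def2-SVP, in electronic energy in the gas phase, raises the barrier, counted from the reactant at its lowest located minimum, by 3.8 kcal/mol. Likewise, going from B3LYP-D3(BJ)/def2-SVP to ωB97X-D/6-311+G(d,p)//B3LYP-D3(BJ)/def2-SVP, in electronic energy in the gas phase, raises the barrier, counted from the reactant at its lowest located minimum, by 4.8 kcal/mol.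

The continuum media come last. Going from the gas phase to a conductor-like polarizable continuum model of toluene at B3LYP-D3(BJ)/def2-SVP, in electronic energy, moves the barrier, counted from the reactant at its lowest located minimum, by 0.4 kcal/mol, which counts as about the same, and going from the gas phase to the SMD (solvation model based on density) continuum model of toluene at B3LYP-D3(BJ)/def2-SVP, in electronic energy, moves the barrier, counted from the reactant at its lowest located minimum, by 0.8 kcal/mol, which counts as about the same. Going from the gas phase to a conductor-like polarizable continuum model of acetonitrile at B3LYP-D3(BJ)/def2-SVP, in electronic energy, moves the barrier, counted from the reactant at its lowest located minimum, by 0.6 kcal/mol, which counts as about the same, and going from the gas phase to the SMD (solvation model based on density) continuum model of acetonitrile at B3LYP-D3(BJ)/def2-SVP, in electronic energy, moves the barrier, counted from the reactant at its lowest located minimum, by 0.9 kcal/mol, which counts as about the same.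

Now the end of the path. The path closes with a reaction energy of -40.6 kcal/mol in electronic energy between the minima at the two ends of the path at ωB97M-V/def2-TZVP//B3LYP-D3(BJ)/def2-SVP in the gas phase. The calculation also gives a reaction energy of -36.1 kcal/mol in electronic energy between the minima at the two ends of the path at B3LYP-D3(BJ)/def2-SVP in the gas phase. The step has a reaction energy of -37.1 kcal/mol in electronic energy between the separate, relaxed molecules of the two sides at ωB97M-V/def2-TZVP//B3LYP-D3(BJ)/def2-SVP in the gas phase. The blind forecast of -36.0 kcal/mol for the reaction energy in electronic energy between the separate, relaxed molecules of the two sides at ωB97M-V/def2-TZVP//B3LYP-D3(BJ)/def2-SVP in the gas phase lies 1.1 kcal/mol over the calculated value and counts as a hit.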